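Start with the forecaster's first thought. Seeing `COC/[C:3](C)=[S+:5]/[O-:1].FC(F)(F)[C:6]#[CH:8]>>COC[C@:3]1(C)[S:5][O:1][C:6](C(F)(F)F)=[CH:8]1`, the forecaster thought of a three-atom unit spanning C3, S5 and O1 meeting a two-atom unit spanning C6 and C8. As drawn, from left to right, this step is a 1,3-dipolar cycloaddition of a sulfine (a thiocarbonyl oxide) to an alkyne. Partner A is `COC/[C:3](C)=[S+:5]/[O-:1]`, which bears O1, C3 and S5, and partner B is `[CH:8]#[C:6]C(F)(F)F`, which bears C6 and C8.

Now read the drawing with me. In partner A, C3 carries a methyl group and a methoxymethyl group and is double-bonded to S5, which bears O1; you see a formal plus on S5 and a formal minus on O1. In partner B, C6 carries the trifluoromethyl group and C8 is the terminal carbon with its hydrogen. Which bonds must form? C3-C8 and O1-C6, and the ring of the product holds five atoms: C3, S5, O1, C6 and C8.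

What about the two ends of each partner? The forecaster reasoned that the trifluoromethyl group should make C8 the more electrophilic end of partner B. It reasoned that C3 should be the more nucleophilic end of partner A and that O1 should be less willing to give up its density. The forecaster concluded that C3-C8 would be clearly the shorter contact at the saddle point and that O1-C6 would be the longer one. It argued that both contacts should stay fairly long because the alkyne would need little pyramidalizing.

And the height of the climb? The forecaster reasoned that an electron-rich carbon end meeting an electron-poor alkyne should keep the barrier down, and it expected the loss of entropy and the bending of the linear alkyne to push the barrier back up. Last, the look of the saddle point. The forecaster reasoned that both bonds should be well short of their product values and that the alkyne should stay nearly linear. It concluded that the transition state would be central.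

Now you leave the forecast and open the calculation. The level is M06-2X/def2-TZVP//B3LYP-D3(BJ)/def2-SVP in the gas phase and the energies are given in free energy (low modes after Grimme, 1 atm), unless something else is named; a barrier is counted from the complex of the two partners.

So how high is the climb? In the calculation you meet a barrier in free energy (low modes after Grimme, 1 atm) above the complex of the two partners at M06-2X/def2-TZVP//B3LYP-D3(BJ)/def2-SVP in the gas phase that comes to 25.3 kcal/mol. The blind forecast of 21.0 kcal/mol for the barrier in free energy (low modes after Grimme, 1 atm) above the complex of the two partners at M06-2X/def2-TZVP//B3LYP-D3(BJ)/def2-SVP in the gas phase lies 4.3 kcal/mol under the calculated value. The step as a whole comes with a reaction energy of -44.5 kcal/mol in free energy (low modes after Grimme, 1 atm) between the minima at the two ends of the path at M06-2X/def2-TZVP//B3LYP-D3(BJ)/def2-SVP in the gas phase.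

What does the saddle point look like? The path has a single stage, and the optimised structure has a single imaginary frequency of 428i cm-1. Take the carbon-carbon contact: you find a C3-C8 distance of 1.51 Å at the product end of the path and a C3-C8 distance of 2.26 Å at the transition state. The forecast of 2.15 Å for C3-C8 is 0.11 Å shorter than the calculated value and counts as a hit. Turn to the oxygen side: here you find an O1-C6 distance of 1.35 Å at the product end of the path and an O1-C6 distance of 2.12 Å at the transition state. The forecast of 2.40 Å for O1-C6 is 0.28 Å longer than the calculated value. The forecast that C3-C8 would be clearly the shorter contact does not hold: at the saddle point O1-C6 is the shorter one.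

Before we go on, a word on the quantities. Bond orders are Wiberg bond orders in the IAO basis and charges are IAO charges, at B3LYP-D3(BJ)/def2-SVP.

Which frontier pair lies closer? The gap from the HOMO of partner A to the LUMO of partner B at B3LYP-D3(BJ)/def2-SVP, 6.1 eV, is smaller than the gap from the HOMO of partner B to the LUMO of partner A at B3LYP-D3(BJ)/def2-SVP, 7.0 eV. And the charge between the partners? Partner A has given up 0.07 e of charge at the transition state, and partner B has taken up 0.07 e of charge at the transition state.

How far have the bonds come? The saddle point shows a C3-C8 bond order of 0.31 at the transition state and an O1-C6 bond order of 0.29. The bonds of the two partners stand at a C3-S5 bond order of 1.31, a C8-C6 bond order of 2.50 and an S5-O1 bond order of 1.16. Measured against the whole path, C3-C8 has made 31% of its change in bond order, and O1-C6 has made 27% of its change in bond order. On average the two forming bonds stand at 29% of their change in bond order. The blind forecast that the transition state would be central does not hold: the saddle point is early.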